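Start with what sits on the reacting atoms in `CC[C:9](C)=[N+:6]=[N-:3].O=[N+]([O-])[CH:7]=[CH2:2]>>CC[C@@:9]1(C)[N:6]=[N:3][CH2:2][C@@H:7]1[N+](=O)[O-]`. C9 is the carbon of the diazo group and carries an ethyl and a methyl group. N6 is the middle nitrogen and N3 the terminal one. On the alkene, C7 bears the nitro group and C2 is the plain methylene end. To fix the names, partner A is `CC[C:9](C)=[N+:6]=[N-:3]`, which bears N3, N6 and C9, and partner B is `[CH2:2]=[CH:7][N+](=O)[O-]`, which bears C2 and C7. Two new bonds are needed, C9-C7 and N3-C2, and with them a ring of five atoms closes, in which C7-C2 and C9-N6 each drop to a single bond.

From these structures alone, the forecaster reasoned that electrons would flow from the diazo compound into the nitroalkene. It reasoned that the nitro group would make the methylene end C2 the better place to receive a nucleophile, and that C7 would be a poor one. The forecaster thought that pairing a carbon with two alkyl groups against the carbon with the nitro group would be the less favourable way round. It therefore expected the nitrogen-to-methylene contact to be further along at the saddle point, and it expected the carbon-carbon contact to be the longer of the two. The forecaster judged that the activated alkene should keep the climb within reach, but that the mismatched orientation would add to it.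

Now to the optimised saddle point, where the reacting atoms form a ring of five atoms and which shows lengths of 2.33 Å for C9-C7 and 2.10 Å for N3-C2 at the transition state. For the carbon-carbon contact, the forecast of 2.45 Å for C9-C7 is 0.12 Å longer than the calculated value and counts as a hit. The forecast of 2.20 Å for N3-C2 is 0.10 Å longer than the calculated value and counts as a hit. How far have the two bonds come? A word on definitions is needed here: charges are IAO charges and bond orders are Wiberg bond orders in the IAO basis, at B3LYP-D3(BJ)/def2-SVP. By that measure C9-C7 has covered 29% of the way to its product bond order at the transition state, and N3-C2 has covered 37% of the way to its product bond order. On the question of which bond is further on, the blind forecast that N3-C2 would be further along than C9-C7 at the transition state has the numbers leaning in its favour: they put N3-C2 ahead, though not by enough on every measure for a firm call. As to where the structure lies between the two ends, the saddle point is early. Which partner hands over electrons? In the computed charges partner A has given up 0.22 e of charge at the transition state.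

What remains is the height of the climb, and a convention comes with it: unless something else is named, an energy here is an electronic energy at ωB97M-V/def2-TZVP on geometries from B3LYP-D3(BJ)/def2-SVP in the gas phase, and a barrier is counted from the separated molecules. The calculation finds a 3.1 kcal/mol barrier in electronic energy above the separated molecules at ωB97M-V/def2-TZVP//B3LYP-D3(BJ)/def2-SVP in the gas phase. Regarding that height, the blind forecast of 16.0 kcal/mol for the barrier in electronic energy above the separated molecules at ωB97M-V/def2-TZVP//B3LYP-D3(BJ)/def2-SVP in the gas phase lies 12.9 kcal/mol over the calculated value.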